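The starting molecule is a methyl carbamate whose nitrogen bears a hydroxymethyl group; the products are a methoxy-substituted methanol and isocyanic acid.

`C[O:1][C:7](=O)[NH:5][CH2:8]O>>C[O:1][CH2:8]O.O=[C:7]=[NH:5]`

As drawn, C8-O1 forms, while C8-N5 and C7-O1 break. The reacting atoms form a ring of four atoms at the transition state.

On the far side of this four-membered ring of reacting atoms, at the product end of the path the product molecules lie side by side in one complex.

In e, and in the order reactant end of the path, transition state, product end, the labelled atoms bear these IAO charges, at B3LYP-D3(BJ)/def2-SVP: C8 0.06, 0.15, 0.16; N5 -0.36, -0.64, -0.48; C7 0.57, 0.52, 0.52; O1 -0.37, -0.38, -0.40.

N5 is the carbamate nitrogen, bonded in the drawing to the carbonyl carbon, to the methylene carbon of the hydroxymethyl group and to one hydrogen. In the calculation, of the three places it is at the transition state that N5 is most negative: by 0.28 e against the reactant end of the path, by 0.16 e against the product end.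

Taken together, the labelled atoms bear more charge, whatever its sign, at the transition state than at either end of the path.

Bond by bond, the Wiberg order (IAO basis, at B3LYP-D3(BJ)/def2-SVP) at the reactant end of the path, the transition state, the product end: C8-O1 0.01, 0.25, 0.97; C8-N5 0.98, 0.24, 0.00; C7-O1 1.01, 0.76, 0.01; N5-C7 1.16, 1.49, 1.98.

The synchronicity at the transition state is 0.60: it is counted only over the bonds that form or break (C8-O1, C8-N5 and C7-O1), not over those that only change their order, and 1 would mean that all of them have gone through the same share of their change in bond order.

Two of the changing bonds end at the nitrogen N5, one to the methylene carbon and one to the carbonyl carbon.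

Reactant end of the path, transition state, product end: in that order, the sum of the Wiberg orders of the changing bonds that end at one atom: N5 (C8-N5 and N5-C7): 2.14, 1.73, 1.98, the transition state's the lowest of the three.

Where a labelled atom with two or more changing bonds is more negative at the transition state than at either end of the path, the sum of these bonds' orders is lowest at the transition state, by 0.10 or more against both ends, in 95 of every 100 such atoms in the steps computed for this set as this one was, neither lowest nor highest by that much in 5, and highest in 0; N5 belongs to the 95 with the lowest sum at the transition state.

For the passage of the methylene group from the nitrogen to the methoxy oxygen, the calculation gives a barrier in electronic energy above the minimum at the reactant end of the path at ωB97M-V/def2-TZVP//B3LYP-D3(BJ)/def2-SVP in the gas phase that comes to 83.2 kcal/mol.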